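Student: In `N=[C:7]=[CH:2][CH:6](O)[O:8]O>>[H]/N=[C:7]([O:8]O)/[CH:2]=[CH:6]\O`, which bonds have to change, and how high is the barrier for moving the hydroperoxy group?

Tutor: Begin with what the drawing of the reactant `N=[C:7]=[CH:2][CH:6](O)[O:8]O` shows. C6 is a saturated carbon that bears a hydrogen, a hydroxy group and the hydroperoxy group, whose inner oxygen is O8. C6 is bonded to C2, which carries one hydrogen. C2 is doubly bonded to C7, and C7 is doubly bonded to the terminal nitrogen, so C7 is the middle atom of a cumulated unit. O8 has a second oxygen on its other side, and that oxygen carries a hydrogen.

Now set the product `[H]/N=[C:7]([O:8]O)/[CH:2]=[CH:6]\O` next to it. The hydroperoxy group sits on C7, the hydroxy group remains on C6, and the double bond stands between C2 and C6. So C6-O8 breaks and C7-O8 forms. C6-C2 rises to a double bond, and C7-C2 drops to a single bond. The reacting atoms C6, C2, C7 and O8 make a ring of four atoms at the transition state.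

What would one expect from the structures alone? A forecaster who saw no number reasoned that the middle carbon of the cumulated unit should attract a lone pair of O8. The forecaster argued that positive charge would build on C6 as its bond to O8 stretches, and that the hydroxy oxygen next to it would ease this by donation. It reasoned that the outer oxygen of the hydroperoxy group should help O8 to carry negative charge. Both carbon-oxygen distances were therefore expected to be long at the saddle point. The forecaster thought that bond order at C6 would be cheap to give up, so it expected the breaking bond to be the further along of the two. For the barrier, the forecaster judged that the four-membered ring should be awkward, but it expected the gain on the product side to keep the cost down.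

Now the geometry of the saddle point. The calculation finds that C6-O8 at the transition state, 1.97 Å, is longer than C7-O8, 1.87 Å. On the breaking bond: the blind forecast of 2.10 Å for C6-O8 at the transition state is 0.13 Å longer than the calculated value and counts as a hit. On the forming bond: the forecast of 2.00 Å for C7-O8 is 0.13 Å longer than the calculated value and counts as a hit.

How far has each bond changed in that one picture? A word on definitions comes before the answer: the charges are IAO charges and the bond orders are of Wiberg's kind, in the IAO basis, at B3LYP-D3(BJ)/def2-SVP on the data set's geometries. The calculation gives a C6-O8 bond order of 0.39 at the transition state and a C7-O8 bond order of 0.43. On the shares of change: C6-O8 has made 59% of its change in bond order, and C7-O8 has made 42% of its change in bond order. On the comparison of the two: the blind forecast that C6-O8 would be further along than C7-O8 at the transition state has the numbers leaning in its favour: they put C6-O8 ahead, though not by enough on every measure for a firm call. The carbon skeleton shows a C6-C2 bond order of 1.30 at the transition state and a C7-C2 bond order of 1.35. As for the separation of charge across the ring, the calculation gives C6 with a charge of 0.23 e, C7 with a charge of 0.32 e and O8 with a charge of -0.30 e. On where the saddle point stands between the two sides: this is a central transition state.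

Only now the energies, and the convention comes before them: barriers are counted from the reactant as the data set optimised it on its own; unless something else is named they are given in electronic energy, in the gas phase, at B3LYP-D3/TZVP. The RGD1 data set gives the energies, at B3LYP-D3/TZVP; ours, on the set's geometries, are the bond orders and charges, at B3LYP-D3(BJ)/def2-SVP; the set assigned the saddle point to this reaction with a trained classifier, and it reports no path followed from it at a DFT level. The data set lists this step in the opposite direction: the side told here as the reactant is the one that it lists as the product, and the barrier told here is counted from the data set's own energies of the saddle point and of that side. For the shift of the hydroperoxy group the calculation gives a 40.2 kcal/mol barrier in electronic energy at B3LYP-D3/TZVP in the gas phase (above the reactant as the data set optimised it on its own). On this height: the blind forecast of 26.0 kcal/mol for the barrier in electronic energy at B3LYP-D3/TZVP in the gas phase (above the reactant as the data set optimised it on its own) lies 14.2 kcal/mol under the calculated value. Comparing the two sides, the calculation gives a -18.2 kcal/mol reaction energy in electronic energy at B3LYP-D3/TZVP in the gas phase (between the molecules of the two sides, each as the data set optimised it on its own). For the way back the calculation gives a reverse barrier in electronic energy at B3LYP-D3/TZVP in the gas phase (above the product as the data set optimised it on its own) that comes to 58.4 kcal/mol.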